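B: How high is the barrier to joining these two molecules?

A: Look at the step as drawn: `c1ccc(cc1)[C@H]1[C:2](C1)Cc1ccccc1.N#C[CH:8]=[CH2:7]>>C([C@:2]1([CH2:7][CH:8]C#N)[C@@H](C1)c1ccccc1)c1ccccc1`.

A: The drawing shows an addition of a carbon radical to an alkene that bears an acceptor group.

B: Which bond has to form, and which atoms carry it?

A: C2-C7 forms. C7 is the methylene end of the acrylonitrile, and C8 carries the cyano group. C7-C8 becomes single.

B: And the substrate?

A: The substrate holds a three-membered ring. C2 is one of its atoms and carries the benzyl group. The phenyl group stands on a neighbouring ring carbon. In the product the ring is intact.

B: That leaves open how close the two carbons come at the saddle point, and how much of the double bond has changed there. What are the distances?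

A: The computed saddle point shows C2-C7 at 2.41 Å at the transition state, beside C7-C8 measuring 1.34 Å in the transition state.

B: What does C7-C8 measure on the two sides of that picture?

A: The computation gives C7-C8 measuring 1.33 Å at the start of the path and C7-C8 at 1.49 Å at the product end of the path.

B: And the new bond in the product?

A: There we have a C2-C7 length of 1.52 Å at the end of the path.

B: Now the energy. How high is the climb?

A: For the energies, the scale is gas-phase free energy (Grimme's treatment of low modes, at 298 K and 1 atm), from the complex of the two partners. The neural network potential OrbMol v2 supplied the structures and energies. The climb comes out as a 3.4 kcal/mol barrier. Only one starting conformer and arrangement of the partners was followed.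

B: Where does the step finish?

A: The calculation places it at a reaction energy of -33.9 kcal/mol, between the minima at either end. The potential aims to copy ωB97M-V/def2-TZVPD.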